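What can be read off the drawing alone? The reactant `C/[N:2]=[C:5](\C)[N:4]=[C:3]=O` is an open chain. N2 bears a methyl group and is drawn doubly bonded to C5. C5 bears a second methyl group and is singly bonded to N4. N4 belongs to the isocyanate group, in which C3 sits between N4 and the terminal oxygen. The product `C[N:2]1[N:4]2[C:3](=O)[C@:5]21C` holds the same atoms in a cage. C5-C3 forms and N4-N2 forms. Each new bond closes a three-membered ring, and the two rings share the edge between C5 and N4. The bond between C5 and N2, drawn double in the chain, is drawn single in the cage, and so is the bond between N4 and C3. No atom leaves and no atom is transferred.

What would one say of the course with nothing but these drawings? The forecaster reasoned that two small rings and a weak bond between two nitrogen atoms would make the product very costly. It reasoned that the isocyanate group would have to give up its linear shape and that the conjugation of the chain would be lost. The transition state was therefore expected to look like the cage and to lie late. The barrier was expected to be of the order of the cost of the cage plus something extra. The forecaster thought the contact of the two carbon atoms the easier one, while the two nitrogen atoms were expected to repel through their lone pairs. C5-C3 should then change before N4-N2. The forecaster pictured a single passage through one transition state, and it expected no resting place on the way.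

Two conventions have to be fixed at this point. For the energies, the level is B3LYP-D3(BJ)/def2-SVP in the gas phase and the energies are given in electronic energy, unless something else is named; a barrier is counted from the minimum at the reactant end of the path. For the bonds, by bond order is meant the Wiberg bond order in the IAO basis.

Where do the four reacting atoms stand at the start of the stretch that matters, and what has been paid by then? The calculation gives the answer for both contacts: at 2% of the stretch of the path in which the bonds change the electronic energy at B3LYP-D3(BJ)/def2-SVP in the gas phase is 23.4 kcal/mol above the minimum at the reactant end of the path, with C5-C3 at 2.15 Å (bond order 0.06), N4-N2 at 2.29 Å (0.10).

What has to be known next is the height of the top. For the path itself the calculation gives a 94.0 kcal/mol barrier in electronic energy above the minimum at the reactant end of the path at B3LYP-D3(BJ)/def2-SVP in the gas phase. On the same geometries the second method gives an 89.3 kcal/mol barrier in electronic energy above the minimum at the reactant end of the path at ωB97M-V/def2-TZVP//B3LYP-D3(BJ)/def2-SVP in the gas phase. On the height: the blind forecast of 70.0 kcal/mol for the barrier in electronic energy above the minimum at the reactant end of the path at B3LYP-D3(BJ)/def2-SVP in the gas phase came out 24.0 kcal/mol too low.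

Where along the bond changes does that top lie? On the position: the blind forecast that the transition state would be late holds: judged by how far the bond changes have come, the transition state is late.

Does the path pause anywhere between chain and cage? On its shape: the forecast that the path would run in one stage holds: along the path the bonds change in one stage.

Which of the two new bonds moves ahead of the other? On the sequence: the forecast that C5-C3 would change before N4-N2 along the path stays open: the calculation does not settle it.

What remains is to look at the two contacts and the energy near the product end of the stretch, where the calculation shows that at 97% of the stretch of the path in which the bonds change the electronic energy at B3LYP-D3(BJ)/def2-SVP in the gas phase is 86.6 kcal/mol above the minimum at the reactant end of the path, with C5-C3 at 1.46 Å (bond order 0.94), N4-N2 at 1.68 Å (0.79).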